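We start at the reactant end of the path and put the whole change on the board: `COC[S@:5](=O)[O:3][CH2:8][C:1]#[C:4]C>>COC[S:5](=O)([C:4](C)=[C:1]=[CH2:8])=[O:3]`. As drawn, from left to right, this step is a [2,3] rearrangement of a propargyl sulfinate to an allenyl sulfone.

Let us read the left side slowly. S5 carries three groups: a methoxymethyl group, a doubly bonded oxygen, and O3. O3 is bonded to the methylene carbon C8, C8 is bonded to C1, and C1 is joined to C4 by a triple bond. C4 bears a methyl group. Counting along the chain from S5, we pass O3, C8 and C1 and reach C4, the other end of the triple bond.

Now the right side. S5 keeps its methoxymethyl group and its doubly bonded oxygen, and it has C4 as a new neighbour. O3 is bonded to S5 alone, so the sulfur on this side carries two doubly bonded oxygens. C4 still bears its methyl group, and the three carbons C4, C1 and C8 form an allene with a methylene end at C8.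

So we can list what has to happen. C4-S5 forms and C8-O3 breaks. O3-S5 rises to a double bond, and C1-C8 rises to a double bond. C4-C1 is drawn triple on the left and double on the right. The reacting atoms S5, O3, C8, C1 and C4 form a ring of five atoms at the transition state.

Two conventions go in the corner of the board. Energies are given in electronic energy at B3LYP-D3(BJ)/def2-SVP in the gas phase and a barrier is counted from the minimum at the reactant end of the path, unless something else is named. Bond orders are Wiberg bond orders in the IAO basis.

We put our finger on C4-S5 and C8-O3: 3% into the stretch of the path in which the bonds change, the electronic energy at B3LYP-D3(BJ)/def2-SVP in the gas phase stands at 19.6 kcal/mol above the minimum at the reactant end of the path; C4-S5 is 2.58 Å long (bond order 0.06), C8-O3 is 1.48 Å long (0.89). The path runs in one stage.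

Where does the transition state lie? The transition state lies at 37% of the stretch of the path in which the bonds change. How high does it stand? Our answer for the path is a barrier of 33.2 kcal/mol above the minimum at the reactant end of the path, in electronic energy at B3LYP-D3(BJ)/def2-SVP in the gas phase. A second level of theory gives a barrier of 33.2 kcal/mol above the minimum at the reactant end of the path, in electronic energy at ωB97M-V/def2-TZVP//B3LYP-D3(BJ)/def2-SVP in the gas phase. How far have the bond changes come there? Judged by how far the bond changes have come at the transition state, 46% on average (under 40% early, over 60% late), the transition state is central; the per cent of the stretch says where it lies on the way, which is another measure.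

We read C4-S5 and C8-O3 again: 37% into the stretch of the path in which the bonds change, the electronic energy at B3LYP-D3(BJ)/def2-SVP in the gas phase stands at 33.2 kcal/mol above the minimum at the reactant end of the path; C4-S5 is 2.35 Å long (bond order 0.28), C8-O3 is 1.94 Å long (0.43). From the point at 37% of that stretch the energy has 34.3 kcal/mol yet to fall to the minimum at the product end of the path. The step carries a reaction energy that comes to -1.1 kcal/mol between the minima at the two ends of the path, in electronic energy at B3LYP-D3(BJ)/def2-SVP in the gas phase. Oxidised sulfur needs a larger basis than def2-SVP. On the same geometries the more reliable ωB97M-V/def2-TZVP gives this step a reaction energy of -12.3 kcal/mol.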